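`CCC[C:2]1=[C:5](OC)[CH2:8][C:6](=O)[O:7][CH2:4]1>>CCC[C:2]([C:5](OC)=[CH2:8])=[CH2:4].O=[C:6]=[O:7]`

`CO[C:5]1=[C:2](C(C)(C)C)[CH2:4][O:7][C:6](=O)[CH2:8]1>>CO[C:5]([C:2](C(C)(C)C)=[CH2:4])=[CH2:8].O=[C:6]=[O:7]`

One class holds both reactions shown: taken from left to right as drawn, either one is a retro-hetero-Diels-Alder loss of carbon dioxide from a 3,6-dihydro-2-pyranone to a diene.

The propyl member and the tert-butyl member share one frame: each left-hand side is a single molecule, a six-membered ring that holds a ring oxygen and a carbonyl group and carries a methoxy group. Around that ring run C2, C5, C8, C6, O7 and C4, with a double bond between C2 and C5, the methoxy group on C5 and the carbonyl oxygen on C6. Each right-hand side is two molecules: carbon dioxide, made of C6, O7 and the carbonyl oxygen, and an open-chain diene with C4 and C8 as its methylene ends. Two bonds break, C8-C6 and C4-O7, and the ring is gone. C8-C5 rises to a double bond, and C2-C4 rises to a double bond. O7-C6 rises to a double bond as well, while C5-C2 drops to a single bond. The one group that is changed stands on C2: a propyl group in the propyl member, a tert-butyl group in the tert-butyl member. On the left-hand side it sits on a ring carbon of the double bond, on the right-hand side on an inner carbon of the diene; on either side C2 is itself an atom whose bonds change.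

For both members the reaction energy is taken between the separate, relaxed molecules of the two sides, right-hand side less left-hand side; reaction energies are ranked with their signs, the more negative being the lower, and not ranked at 1.0 kcal/mol or less apart; the four numbers rest on the structures optimised at B3LYP-D3(BJ)/def2-SVP; the reaction energies compared are electronic ones, for the gas phase. For the reaction energy at B3LYP-D3(BJ)/def2-SVP the calculation returns 0.6 kcal/mol for the propyl member and 0.0 kcal/mol for the tert-butyl member: too close to call, the difference being 0.6 kcal/mol. The propyl member's reaction energy at ωB97M-V/def2-TZVP amounts to -0.8 kcal/mol, the tert-butyl member's to -2.1 kcal/mol; the difference comes to 1.3 kcal/mol, and the lower value belongs to the tert-butyl member. Subtracting the propyl member's reaction energy from the tert-butyl member's gives the energy of a formal exchange: the tert-butyl member's reaction forwards, the propyl member's backwards. From B3LYP-D3(BJ)/def2-SVP to ωB97M-V/def2-TZVP, -1.4 kcal/mol is the shift of the propyl member's reaction energy and -2.1 kcal/mol that of the tert-butyl member's; the difference was -0.6 kcal/mol and becomes -1.3 kcal/mol: a change of 0.7 kcal/mol. In this class, where 387 pairs of 306 reactions are counted, signs aside, the median is 1.3 kcal/mol for a reaction energy's shift and 0.4 kcal/mol for a difference's change, and 1.2 kcal/mol bounds the change in eight pairs out of ten; for the 285 pairs that can be ranked at B3LYP-D3(BJ)/def2-SVP, the ranking at ωB97M-V/def2-TZVP is the same in 254, reversed in none and too close to call in 31; this pair is one of the pairs counted for the class. For a pair of the class that was not counted, take the difference at ωB97M-V/def2-TZVP to be its value at B3LYP-D3(BJ)/def2-SVP: within 1.2 kcal/mol of that value eight times out of ten; the ranking is kept in 254 of 285 ranked pairs; one reaction energy alone shifts by 1.3 kcal/mol in the median, at least double the 0.4 kcal/mol of a difference; what is measured is the change of level, not the error of either level. This pair's own difference changes by 0.7 kcal/mol between the two settings, within the rule's 1.2 kcal/mol; no ranking can be given at B3LYP-D3(BJ)/def2-SVP; at ωB97M-V/def2-TZVP the tert-butyl member is the lower.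

How often such an estimate holds was counted on some computed cases of the class; for further cases it may hold less often.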